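`c1cc(ccc1)C1([C:9](=[CH2:1])C(=O)c2c(cccc2)O1)c1ccccc1.[CH:2]1CCCCC1`

Two bonds need checking, C1-C2 and C1-C9, in the reaction as drawn: `c1cc(ccc1)C1([C:9](=[CH2:1])C(=O)c2c(cccc2)O1)c1ccccc1.[CH:2]1CCCCC1>>C1CCC[CH:2]([CH2:1][C:9]2C(=O)c3ccccc3OC2(c2ccccc2)c2ccccc2)C1`. C1-C2 forms, and C1-C9 turns into a single bond. The drawing shows no bond that breaks outright. In kind, the step is an addition of a carbon radical at the unsubstituted end of an alkene that bears a carbonyl group.

What sits on the reacting atoms? C1 carries two hydrogens. C9 is bonded to the carbonyl carbon and to the ring carbon that bears the two phenyl groups and the ring oxygen. C2 is the ring carbon of the cyclohexyl radical, with one hydrogen and the unpaired electron. In the product the unpaired electron is drawn on C9.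

What does the carbonyl group beside C9 do to this step, and what do the two phenyl groups one atom further on do? A drawing gives no distance and no energy, and those have to be asked for one at a time.

How close does C2 stand to C1 at the saddle point? That structure has C1-C2 at 2.40 Å at the saddle, and the figure to set beside it is C1-C2 measuring 1.56 Å at the path's end.

And what of the double bond under attack, how much has it stretched at that point? The computation returns C1-C9 at 1.33 Å at the reactant end, C1-C9 measuring 1.35 Å at the saddle and C1-C9 measuring 1.49 Å at the product end.

Now the energies: how large is the barrier, and where does the step finish? For these numbers, barriers start from the complex of both partners, as gas-phase electronic energy. Both geometries and energies rest on OrbMol v2, which is a neural network potential. This addition has a barrier that comes to 3.0 kcal/mol. For the step as a whole, the computed figure is a reaction energy of -29.1 kcal/mol from the first minimum to the last. The barrier is counted from one arrangement and conformer of the partners, and a lower one is not ruled out. The potential approximates ωB97M-V in def2-TZVPD.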